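In the reactant `[H]/N=[C:9](\C)[CH:3](O)[C:2](C)=[O:1]` the carbon C9 carries an imine nitrogen and a methyl group, and it is bonded to C3. C3 bears a hydroxyl group and a hydrogen, and its other neighbour is C2. C2 carries a methyl group and is doubly bonded to the oxygen O1.

Which bonds have to change to reach the product `[H]/N=[C:9](\C)[O:1]/[C:2](C)=[CH:3]/O`? C9-C3 breaks. C9-O1 forms. C2-C3 rises to a double bond, and C2-O1 drops to a single bond. The hydroxyl group stays on C3, and the nitrogen and the methyl group stay on C9. The reacting atoms C9, C3, C2 and O1 form a ring of four atoms at the transition state.

What would one expect from the structures alone? The forecaster reasoned that the electron pair of the breaking bond would stay on C3 and spread over C3, C2 and O1. It reasoned that C9 would become a cation supported by the lone pair of its nitrogen. With both fragments supported in this way, the bond to carbon was expected to loosen before the bond to oxygen closes. The forecaster pictured cleavage followed by recombination, so the path should run in two stages. The forecaster judged charge separation in the gas phase and the four-membered arrangement to be costly, so it expected a barrier typical of uncatalysed shifts of this kind. The forecaster thought the exchange of a ketone and an imine for an enol and an imidate would cost or yield little energy, so the transition state should be central.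

Two conventions come in ahead of the numbers. Throughout, energies are given in electronic energy at B3LYP-D3(BJ)/def2-SVP in the gas phase, unless something else is named, and a barrier is counted from the minimum at the reactant end of the path. For the bonds, the bond orders are of Wiberg's kind, in the IAO basis and the charges are IAO charges.

Where does the top of the path lie, and how do the two bonds at C9 stand there? In the calculation, at 64% of the stretch of the path in which the bonds change the electronic energy at B3LYP-D3(BJ)/def2-SVP in the gas phase is 81.4 kcal/mol above the minimum at the reactant end of the path, with C9-O1 at 1.88 Å (bond order 0.31), C9-C3 at 2.37 Å (0.14).

How high is the climb? The path's own level yields a barrier of 81.4 kcal/mol in electronic energy above the minimum at the reactant end of the path at B3LYP-D3(BJ)/def2-SVP in the gas phase. A single-point energy on the same geometry gives a barrier of 83.2 kcal/mol in electronic energy above the minimum at the reactant end of the path at ωB97M-V/def2-TZVP//B3LYP-D3(BJ)/def2-SVP in the gas phase. On the height, the blind forecast of 39.0 kcal/mol for the barrier in electronic energy above the minimum at the reactant end of the path at B3LYP-D3(BJ)/def2-SVP in the gas phase lies 42.4 kcal/mol under the calculated value.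

Is the saddle point nearer to one end of the path? The blind forecast that the transition state would be central holds: judged by how far the bond changes have come, the transition state is central.

Do the two bonds at C9 change one after the other? The sequence: the forecast that C9-C3 would change before C9-O1 along the path holds: along the path C9-O1 lags behind C9-C3.

Does the path show two separate parts? As for its shape, the forecast that the path would run in two stages does not hold: the path runs in one stage.

What remains is the product end, where the thing to look at is the new link between C9 and O1 and the distance from C9 to C3. Near the end of the stretch, at 99% of the stretch of the path in which the bonds change the electronic energy at B3LYP-D3(BJ)/def2-SVP in the gas phase is 40.7 kcal/mol above the minimum at the reactant end of the path, with C9-O1 at 1.40 Å (bond order 0.94), C9-C3 at 2.65 Å (0.02). At this level that lies uphill of the forecast that the exchange would cost or yield little energy, though this point is not yet the relaxed product.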